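Two methyl groups on boron and a para-nitrophenyl group on a carbonyl carbon stand at the reacting atoms of this reaction: `C[B:4](C)[CH2:5][C:8](c1ccc([N+](=O)[O-])cc1)=[O:3]>>C[B:4](C)[O:3][C:8](c1ccc([N+](=O)[O-])cc1)=[CH2:5]`. The step drawn here, read from left to right, is a 1,3-shift of boron from carbon to oxygen in an alpha-boryl ketone.

What does the reactant hold at its reacting atoms? The reactant, `C[B:4](C)[CH2:5][C:8](=[O:3])c1ccc([N+](=O)[O-])cc1`, is a ketone. Its carbonyl carbon C8 carries the para-nitrophenyl group, a double bond to O3 and a single bond to the methylene carbon C5. C5 bears two hydrogens and B4. B4 bears two methyl groups as well as C5, and it is drawn with no formal charge. O3 is bound to C8 alone.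

What else stands on the molecule? The nitro group sits para to the ring carbon that is bound to C8. It is drawn with a positive nitrogen and a negative oxygen, and none of its atoms is a reacting atom.

How are the reacting atoms linked? They form an open chain, in the order B4, C5, C8, O3, with boron at one end and the carbonyl oxygen at the other.

Which bonds change? One bond breaks and one forms: B4-C5 breaks and B4-O3 forms. The two bonds inside the chain change their order: C5-C8 rises to a double bond and C8-O3 drops to a single bond.

What is new in the product? In `[CH2:5]=[C:8]([O:3][B:4](C)C)c1ccc([N+](=O)[O-])cc1`, O3 links B4 to C8, and C5 is a terminal methylene carbon, doubly bound to C8. Each side of the reaction is one molecule, and the two are isomers.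

B3LYP-D3(BJ)/def2-SVP, gas phase, for energies, geometries and harmonic frequencies alike; in this class one molecule passes through the saddle point, and both barriers count from the reactant at its lowest located minimum. The energy that vibrations keep at absolute zero, the zero-point energy, differs between starting point and saddle point: that difference is added. The barrier goes from 10.2 kcal/mol in electronic energy to 10.1 kcal/mol with zero-point energy: by -0.1 kcal/mol. Four in five of 59 counted reactions of the class show a correction from -2.0 kcal/mol to -0.1 kcal/mol, median -0.8 kcal/mol. What to try on a further reaction of the class: take off 0.8 kcal/mol, allow a margin of 1.2 kcal/mol; at least four cases in five stayed inside that. What the median correction gives here, 9.4 kcal/mol, misses the computed 10.1 kcal/mol by 0.7 kcal/mol: inside the margin.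

How often such an estimate holds was counted on some computed cases of the class; for further cases it may hold less often.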